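Notes to self on the ring opening of `C=C(N)C1(C)CN1C` to `C=NC/C(C)=C(/C)N`. What the forecaster could see: the two drawn structures, the list of bonds that change, the method and the medium. What it could not see: any energy, any length, any bond order from the calculation. Everything it said had to come out of the drawing alone.

What the drawing shows. The labelled reaction is `C[C:6]1([C:9](N)=[CH2:4])C[N:7]1[CH3:5]>>C/[C:6](C[N:7]=[CH2:5])=[C:9](/N)[CH3:4]`. N7 sits in a three-membered ring with C6 and an unlabelled methylene carbon. N7 also carries the methyl carbon C5, and H5 is one of the hydrogens on C5. C6 carries a methyl group and the carbon C9. C9 bears the amino group and is doubly bonded to the terminal methylene carbon C4. In the product the former H5 sits on C4, the small ring is open, and C5 is a methylene end doubly bonded to N7. Written as bonds: C4-H5 forms, C5-H5 breaks, C6-N7 breaks. C5-N7 rises to a double bond, C9-C6 rises to a double bond, and C4-C9 drops to a single bond. The reacting atoms H5, C5, N7, C6, C9 and C4 close a ring of six atoms at the transition state.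

Now the forecaster's reasoning, kept short. The forecaster pictured one shift of three electron pairs around that six-atom array. It reasoned that opening the small ring should make the climb easier than in an open-chain relative. It also expected the step to release energy, and it thought that this would pull the saddle point toward the reactant side. Against that, the forecaster judged the hydrogen on the methyl group next to nitrogen to be not especially activated. It expected the quaternary carbon and its methyl group to have to twist as well. The barrier it guessed should therefore lie under what it assumed for ordinary open-chain cases. For the hydrogen transfer it expected the breaking bond to be only moderately stretched, and it expected the forming bond to be still long. The forecaster argued that the ring bond would nonetheless have to be largely broken for the array to close, so it guessed a central transition state.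

On to the computed geometry, starting with the hydrogen. The optimised reactant minimum has a C5-H5 distance of 1.10 Å at the reactant end of the path. At the saddle point the new contact to the methylene carbon shows a C4-H5 distance of 1.46 Å at the transition state. The forecast of 1.48 Å for C4-H5 is 0.02 Å longer than the calculated value and counts as a hit. The bond that H5 is leaving has a C5-H5 distance of 1.43 Å. For this second length, the forecast of 1.30 Å for C5-H5 is 0.13 Å shorter than the calculated value and counts as a hit. The ring bond goes from a C6-N7 distance of 1.47 Å at the reactant end of the path to a C6-N7 distance of 1.97 Å at the transition state.

Next question: how far has each bond come in terms of bond order? Convention for what comes now: charges are IAO charges and bond orders are Wiberg bond orders in the IAO basis, at B3LYP-D3(BJ)/def2-SVP. In the calculation, C4-H5 has made 45% of its change in bond order at the transition state, and C5-H5 has made 51% of its change in bond order. For the ring bond, C6-N7 has made 58% of its change in bond order. As a single figure, on average the three forming and breaking bonds stand at 51% of their change in bond order. The same analysis yields a synchronicity of 0.94 at the transition state, and along the path the bonds change in one stage. Where the saddle point sits on the path: the blind forecast that the transition state would be central holds: this is a central transition state.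

Last, the energies. Convention: barriers are counted from the minimum at the reactant end of the path; unless something else is named they are given in electronic energy, in the gas phase, at ωB97M-V/def2-TZVP//B3LYP-D3(BJ)/def2-SVP. Between the two ends the calculation finds a reaction energy of -11.0 kcal/mol in electronic energy between the minima at the two ends of the path at ωB97M-V/def2-TZVP//B3LYP-D3(BJ)/def2-SVP in the gas phase. Getting over the saddle point takes a barrier in electronic energy above the minimum at the reactant end of the path at ωB97M-V/def2-TZVP//B3LYP-D3(BJ)/def2-SVP in the gas phase that comes to 49.6 kcal/mol. Against that number, the blind forecast of 31.0 kcal/mol for the barrier in electronic energy above the minimum at the reactant end of the path at ωB97M-V/def2-TZVP//B3LYP-D3(BJ)/def2-SVP in the gas phase lies 18.6 kcal/mol under the calculated value.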